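`CO[C:5]1=[C:6](C)[C@H:1]2[C:10](C(F)(F)F)=[CH:11][C@@H:4]1[C:2](=O)[O:3]2`

A: C5 carries a methoxy group and C6 a methyl group, and C5 and C6 share a double bond. C10 carries a trifluoromethyl group and shares a second double bond with C11. C1 is bonded to C6, C10 and O3, while C4 is bonded to C5, C11 and C2. C2 is a carbonyl carbon that closes the bridge to O3. The step as drawn is `CO[C:5]1=[C:6](C)[C@H:1]2[C:10](C(F)(F)F)=[CH:11][C@@H:4]1[C:2](=O)[O:3]2>>O=[C:2]=[O:3].CO[c:5]1[cH:4][cH:11][c:10](C(F)(F)F)[cH:1][c:6]1C`.

B: Which bonds break?

A: C4-C2 and C1-O3, the two bonds that hold the bridge. C2 and O3 leave as carbon dioxide, and O3-C2 rises to a double bond. What stays behind is a benzene ring with the methoxy, methyl and trifluoromethyl groups on it.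

A: As drawn, from left to right, this step is a retro-Diels-Alder loss of carbon dioxide from the bicyclic adduct of a 2-pyrone and an alkyne.

B: What would one expect from the structures alone?

A: The forecaster reasoned that the new benzene ring and the release of a very stable small molecule would give a large driving force. That pull should put the transition state early.

B: And the two breaking bonds?

A: The forecaster argued that stretching C1-O3 would build positive character at C1 and that the neighbouring enol ether could stabilize it. Breaking C4-C2 would place negative character at C4, and the forecaster judged that a poor place for it. The carbon-oxygen bond should therefore run ahead of the carbon-carbon bond, all in one stage. The forecaster judged that the payoff and the substitution pattern would ease the path.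

B: How are the energies and bonds counted?

A: Barriers are counted from the minimum at the reactant end of the path; unless something else is named they are given in electronic energy, in the gas phase, at B3LYP-D3(BJ)/def2-SVP. Likewise, the bond orders are of Wiberg's kind, in the IAO basis.

B: Where does the transition state lie?

A: The transition state lies at 32% of the stretch of the path in which the bonds change. For C4-C2 and C1-O3, at 32% of the stretch of the path in which the bonds change the electronic energy at B3LYP-D3(BJ)/def2-SVP in the gas phase is 11.6 kcal/mol above the minimum at the reactant end of the path, with C4-C2 at 1.70 Å (bond order 0.71), C1-O3 at 1.91 Å (0.46).

B: How high is that barrier?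

A: The calculation gives a barrier of 15.8 kcal/mol in electronic energy above the minimum at the reactant end of the path at ωB97M-V/def2-TZVP//B3LYP-D3(BJ)/def2-SVP in the gas phase. Beside it stands a barrier of 11.6 kcal/mol in electronic energy above the minimum at the reactant end of the path at B3LYP-D3(BJ)/def2-SVP in the gas phase. The blind forecast of 29.0 kcal/mol for the barrier in electronic energy above the minimum at the reactant end of the path at B3LYP-D3(BJ)/def2-SVP in the gas phase was 17.4 kcal/mol too high. Concerning the place of the saddle point, the blind forecast that the transition state would be early holds: judged by how far the bond changes have come at the transition state, 35% on average (under 40% early, over 60% late), the transition state is early; the per cent of the stretch says where it lies on the way, which is another measure.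

B: Do C4-C2 and C1-O3 change together or one after the other?

A: The blind forecast that C1-O3 would change before C4-C2 along the path holds: along the path C4-C2 lags behind C1-O3. C1-O3 reaches half of its change at 33% of the stretch of the path in which the bonds change, and C4-C2 reaches half of its change at 54% of that stretch. The blind forecast that the path would run in one stage holds: along the path the bonds change in one stage.

B: And C4-C2 and C1-O3 past the top?

A: At 74% of the stretch of the path in which the bonds change the electronic energy at B3LYP-D3(BJ)/def2-SVP in the gas phase is 10.0 kcal/mol below the minimum at the reactant end of the path, with C4-C2 at 2.10 Å (bond order 0.23), C1-O3 at 2.27 Å (0.06). At 74% of that stretch the path is not yet at its end: the energy there lies 45.3 kcal/mol above the minimum at the product end of the path. The step has a reaction energy of -55.3 kcal/mol in electronic energy between the minima at the two ends of the path at B3LYP-D3(BJ)/def2-SVP in the gas phase.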